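Both paths start from the same pair of molecules, `C[C:2]#[N+:4][CH2-:1]` and `C[C:5]#[C:3]c1cccc(Cl)c1`, and both end in a ring built from all the labelled atoms. In the nitrogen-bearing molecule, N4 stands between the methylene end C1 and C2, and C2 carries a methyl group. In the other molecule, C3 carries the chlorophenyl ring, C5 carries a methyl group, and the two are joined by a drawn triple bond. Each path makes two new carbon-carbon bonds. Each product holds a five-membered ring. In both products, C3-C5 is drawn as a double bond, and C2-N4 has likewise dropped from a triple to a double bond.

The fork lies in which alkyne carbon meets which end of the nitrogen-bearing molecule. Path 2 is drawn as `C[C:2]#[N+:4][CH2-:1].C[C:5]#[C:3]c1cccc(Cl)c1>>C[C:2]1=[N:4][CH2:1][C:5](C)=[C:3]1c1cccc(Cl)c1`. Here C2-C3 forms and C1-C5 forms. The ring carbon with the chlorophenyl group is then bonded to C2, and the ring carbon with the methyl group is bonded to C1. Path 1 is drawn as `C[C:2]#[N+:4][CH2-:1].C[C:5]#[C:3]c1cccc(Cl)c1>>C[C:2]1=[N:4][CH2:1][C:3](c2cccc(Cl)c2)=[C:5]1C`. Here C2-C5 forms and C1-C3 forms. This pairing puts the chlorophenyl group on the ring carbon bonded to C1, and it places the two methyl-bearing carbons C2 and C5 next to each other.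

The drawings leave several questions open. What do the two new bonds look like at each transition state? How high is the barrier on each path? Can the calculation separate the two paths at all?

Progress along a new bond needs a scale: by bond order is meant the Wiberg bond order in the IAO basis, at B3LYP-D3(BJ)/def2-SVP. Path 2 comes to a saddle point with 2.48 Å for C2-C3 and 2.46 Å for C1-C5 at the transition state of path 2. There, C2-C3 has covered 15% of the way to its product bond order, and C1-C5 has covered 22% of the way to its product bond order. Path 1 has a saddle point of its own, with 2.35 Å for C2-C5 and 2.60 Å for C1-C3 at the transition state of path 1. On this path, C2-C5 has covered 22% of the way to its product bond order, and C1-C3 has covered 16% of the way to its product bond order.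

Energies come in at this point. The level is ωB97M-V/def2-TZVP//B3LYP-D3(BJ)/def2-SVP in the gas phase and the energies are given in electronic energy, unless something else is named; a barrier is counted from the separated molecules. Set side by side, the barrier in electronic energy above the separated molecules at ωB97M-V/def2-TZVP//B3LYP-D3(BJ)/def2-SVP in the gas phase on path 2, 8.8 kcal/mol, and that on path 1, 9.0 kcal/mol, are about the same. Stated as a gap, the barrier in electronic energy above the separated molecules at ωB97M-V/def2-TZVP//B3LYP-D3(BJ)/def2-SVP in the gas phase of path 1 and that of path 2 lie 0.2 kcal/mol apart, which counts as about the same. As for the fork itself, path 2 and path 1 lie too close to name a winner.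

What, then, sets the two transition states apart? One question concerns their place along the reaction coordinate, and here the calculation finds that the transition state is early in both paths. A second question concerns the two distances inside each structure. For the pairing of C2 with C3 and C1 with C5, C2-C3 at the transition state of path 2, 2.48 Å, and C1-C5, 2.46 Å, are about the same. For the opposite pairing, C1-C3 at the transition state of path 1, 2.60 Å, is longer than C2-C5, 2.35 Å.

The two products carry the same groups on different ring carbons, and the next question is how their energies stand. For the whole reaction, the reaction energy in electronic energy between the separate, relaxed molecules of the two sides at ωB97M-V/def2-TZVP//B3LYP-D3(BJ)/def2-SVP in the gas phase on path 2, -95.0 kcal/mol, and that on path 1, -95.3 kcal/mol, are about the same. One further pair of barriers comes from the method used for the geometries: the barrier in electronic energy above the separated molecules at B3LYP-D3(BJ)/def2-SVP in the gas phase on path 2, 5.8 kcal/mol, and that on path 1, 6.0 kcal/mol, are about the same.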